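`Brc1ccc([S@:6]([S:3][CH3:5])=[O:8])cc1>>[CH2:5]=[S:3].Brc1ccc([S:6][OH:8])cc1`

`c1cc([S@@:6]([S:3][CH3:5])=[O:8])ccn1>>[CH2:5]=[S:3].c1cc([S:6][OH:8])ccn1`

One class holds both reactions shown: taken from left to right as drawn, either one is a syn elimination of a thiosulfinate over five centres, giving a thiocarbonyl compound and a sulfenic acid.

Single change between the two: the group on S6, a 4-bromophenyl ring in the 4-bromophenyl member and a 4-pyridyl ring in the 4-pyridyl member. Concretely, the ring position para to the carbon attached to S6 is a bromine-bearing carbon in the first and a ring nitrogen in the second. Left-hand side of each member: one molecule. S3 carries the methyl group of C5, one of whose hydrogens is H5; S3 is bonded to S6, and S6 carries O8 and the ring. Right-hand side: two molecules. One is the thiocarbonyl compound, made of C5 and S3, identical in both members. The other is the sulfenic acid, with the ring on S6, S6 bonded to O8, and the former H5 on O8. Bond changes, the same for both members: H5-O8 forms, H5-C5 breaks, S3-S6 breaks, S6-O8 drops to a single bond, and C5-S3 rises to a double bond. The changed group sits on S6 on both sides, directly on an atom whose bonds change. The bromine and the ring nitrogen stand further off, across the ring from the carbon attached to S6.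

Lower means further towards the negative; at 1.0 kcal/mol or less apart, two reaction energies are too close to call; for both members the reaction energy is taken between the separate, relaxed molecules of the two sides, right-hand side less left-hand side; the four numbers rest on the structures optimised in the gas phase; what is compared throughout is the electronic reaction energy at B3LYP-D3(BJ)/def2-SVP.

The 4-bromophenyl member's reaction energy in the gas phase amounts to 20.7 kcal/mol, the 4-pyridyl member's to 18.7 kcal/mol; the difference comes to 2.0 kcal/mol, and the lower value belongs to the 4-pyridyl member.

In a conductor-like polarizable continuum model of acetonitrile the 4-bromophenyl member shows a reaction energy of 18.4 kcal/mol, the 4-pyridyl member one of 16.1 kcal/mol; the two differ by 2.3 kcal/mol, with the 4-pyridyl member the lower.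

The 4-pyridyl member's reaction energy less the 4-bromophenyl member's equals the energy of an exchange on paper, in which the 4-pyridyl member's reaction runs forwards and the 4-bromophenyl member's backwards.

The step from the gas phase to the conductor-like model of acetonitrile changes the reaction energy of the 4-bromophenyl member by -2.3 kcal/mol and that of the 4-pyridyl member by -2.6 kcal/mol; the difference was -2.0 kcal/mol and becomes -2.3 kcal/mol: a change of 0.3 kcal/mol.

For 64 pairs from 51 reactions of the class, 0.5 kcal/mol is the median size of a difference's change, 2.3 kcal/mol that of a reaction energy's shift; in eight pairs out of ten the change is 1.2 kcal/mol or less; a lower member is named in the gas phase in 52 pairs; in the conductor-like model of acetonitrile that member stays lower in 47, gives way in none, and the call is too close in 5; that count includes this pair.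

If the pair is a new one of this class, take the difference as it stands in the gas phase and use that value in the conductor-like model of acetonitrile: eight pairs out of ten stay within 1.2 kcal/mol; in 47 of the 52 ranked pairs the lower member stays the same; one reaction energy alone shifts by 2.3 kcal/mol in the median, at least double the 0.5 kcal/mol of a difference; the 1.2 kcal/mol reflects how the differences scatter, not how accurate the continuum model is.

In this pair the difference changes by 0.3 kcal/mol, within the rule's 1.2 kcal/mol; in the gas phase as in the conductor-like model of acetonitrile, the lower reaction energy belongs to the 4-pyridyl member.

How often such an estimate holds was counted on some computed cases of the class; for further cases it may hold less often.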